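Two bonds have to be made in `CC(=O)[CH:4]=[N+:9]=[N-:7].COC[CH:8]=[CH2:3]>>COC[C@H:8]1[N:7]=[N:9][C@H:4](C(C)=O)[CH2:3]1`: C4-C3 and N7-C8. None has to be broken outright. The step drawn here, read from left to right, is a 1,3-dipolar cycloaddition of a diazo compound to an alkene.

Left side first. The diazo compound `CC(=O)[CH:4]=[N+:9]=[N-:7]` has a chain of three atoms, C4, N9 and N7, with C4 doubly bonded to N9 and N9 doubly bonded to N7, a formal plus charge on N9 and a formal minus charge on N7. C4 carries one hydrogen and an acetyl group, so the carbonyl carbon of that group stands directly on a reacting atom.

The alkene `[CH2:3]=[CH:8]COC` has a terminal methylene, C3, doubly bonded to C8. C3 carries two hydrogens and nothing else. C8 carries one hydrogen and a methoxymethyl group, and the ether oxygen of that group stands two bonds away from C8.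

Now what happens to these atoms. C4 joins C3, and N7 joins C8. So the carbon end of the diazo chain goes to the methylene end of the alkene, and the nitrogen end of the chain goes to the carbon with the methoxymethyl group. C4-N9 drops to a single bond. C3-C8 drops to a single bond. The link between N9 and N7 is drawn double on both sides of the arrow, and the formal charges on N9 and N7 are gone in the drawn product `COC[C@@H]1C[C@@H](C(C)=O)N=N1`.

That product is a neutral five-membered ring of C3, C4, N9, N7 and C8. C3 is now a ring methylene between C4 and C8. The acetyl group stays on C4 and the methoxymethyl group stays on C8; each of these two ring carbons keeps one hydrogen and is drawn as a stereocentre.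

At the saddle point of the step the carbonyl of the acetyl group is s-trans to the reacting C4-N9 double bond, and there the reacting atoms C4, N9, N7, C8 and C3 form a ring of five atoms. The calculation followed the path from that saddle point down to both ends.

Counted from the complex of the two partners, the energies are electronic, at B3LYP-D3(BJ)/def2-SVP in the gas phase; how far a bond has come is measured by the share made of its change in Wiberg bond order from end to end of the path. The step has a barrier of 20.2 kcal/mol and a reaction energy of -23.5 kcal/mol. At the saddle point C4-C3 measures 2.20 Å (bond order 0.37) and N7-C8 measures 2.23 Å (bond order 0.32). The 657 steps of its class, computed alike, have a median of 34% for how far the two forming bonds have come at the saddle point, and eight of ten lie between 27% and 39%; here it is 35% on the mean: this step lies inside that span. Halved at the median of their reaction energies, -23.3 kcal/mol, these steps show a median of 32% at the saddle points of the more downhill half and of 37% in the other half: in this class the bonds have come less far at the saddle points of the more downhill steps; this step is of the more downhill half. Three classes, computed alike and ordered by their median reaction energies, each with that median and, behind it, the median of how far the bonds have come at its saddle points: a 1,3-dipolar cycloaddition of a sulfine (a thiocarbonyl oxide) to an alkyne, 405 steps: -57.5 kcal/mol, 30%; this step's class, 657 steps: -23.3 kcal/mol, 34%; a loss of carbon dioxide from a 1,3,4-oxathiazol-2-one to a nitrile sulfide, 44 steps: +8.6 kcal/mol, 62%. On a next step of this step's class allow for 7 points to either side of the class's median: eight of ten or more of its steps lie within that; less far the more downhill that next step is. For steps of this kind the more reliable ωB97M-V/def2-TZVP puts the reaction energy about 8 kcal/mol lower than B3LYP-D3(BJ)/def2-SVP does, which would make it about -32 kcal/mol for this step. At ωB97M-V/def2-TZVP the median reaction energy for this step's class would be about -31 kcal/mol in place of -23.3 kcal/mol. At ωB97M-V/def2-TZVP the median reaction energy for the 1,3-dipolar cycloaddition of a sulfine to an alkyne would be about -50 kcal/mol in place of -57.5 kcal/mol. At ωB97M-V/def2-TZVP the median reaction energy for the loss of carbon dioxide from a 1,3,4-oxathiazol-2-one to a nitrile sulfide would be about +18 kcal/mol in place of +8.6 kcal/mol.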